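The bonds to make and break, read off this drawing: `C/[CH:1]=[CH:2]/C(=[OH+])[C:9](F)=[CH2:7]>>C[C@@H:1]1[CH2:7][C+:9](F)C(O)=[CH:2]1`. The step drawn here, read from left to right, is a Nazarov cyclisation. C7-C1 is the one bond that forms, and no bond breaks. C7-C9 drops to a single bond. C2-C1 drops to a single bond.

Now the reactant, atom by atom. It is an open-chain cation whose carbon backbone runs C7, C9, an unlabelled central carbon, C2, C1, with a methyl group beyond C1. The central carbon is double-bonded to an oxygen that carries one hydrogen and the formal positive charge. Two carbon-carbon double bonds flank that centre: C7-C9 on one side, C2-C1 on the other. The substituents on those two double bonds are different. C7 is a bare methylene end with two hydrogens. C9 carries a fluorine and no hydrogen. C2 carries one hydrogen. C1 carries one hydrogen and the methyl group, and the C2-C1 double bond is drawn trans. The two atoms that meet are therefore the methylene end C7 and the methyl-bearing C1.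

The product is an isomer of the reactant with the same single positive charge, and what is new in it is a five-membered carbon ring closed by C7-C1. C1 is now a stereocentre with one drawn configuration, bearing its hydrogen and the methyl group. C7 is a ring methylene. C9 bears the fluorine and the formal positive charge. The oxygen is a neutral hydroxyl group, and the carbon bearing it has its ring double bond to C2.

The geometries come from B3LYP-D3(BJ)/def2-SVP; the barriers, electronic energies in the gas phase, count from the reactant at its lowest located minimum. The barrier of this step: 24.0 kcal/mol at B3LYP-D3(BJ)/def2-SVP; 22.4 kcal/mol at ωB97M-V/def2-TZVP; the move, -1.6 kcal/mol. Eight of ten of the 73 steps of its class computed alike show a move between -3.7 kcal/mol and +0.2 kcal/mol, with a median of -1.3 kcal/mol: this step lies inside that span. A next step of this class computed alike: its barrier at B3LYP-D3(BJ)/def2-SVP plus the class's median, give or take 2.4 kcal/mol, is what to expect at ωB97M-V/def2-TZVP: it held in eight of ten or more of these steps. For this step the sum is 22.7 kcal/mol and the barrier at ωB97M-V/def2-TZVP 22.4 kcal/mol: 0.3 kcal/mol apart, within the allowance; without the median added the miss is 1.6 kcal/mol; this step is one of the 73 steps counted.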